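The forecaster saw the reaction as drawn, `C[C:6](C)([NH2:7])[CH2:5]N.[CH2:8]=[CH2:2]>>C[C:6](C)=[NH:7].N[CH2:5][CH2:2][CH3:8]`, together with the bonds that change, the level, the medium and what was asked; it saw no number of the calculation. Partner A is `C[C:6](C)([NH2:7])[CH2:5]N`, which bears C5, C6, N7 and H7, and partner B is `[CH2:8]=[CH2:2]`, which bears C2 and C8. In partner A the carbon C6 carries two methyl groups, the amino nitrogen N7 with its hydrogen H7, and the methylene carbon C5, which bears a second amino group. Partner B is a plain two-carbon double bond, C2 joined to C8. Reading across the arrow, C8-H7 and C5-C2 form while H7-N7 and C5-C6 break. C6-N7 rises to a double bond and C2-C8 drops to a single bond. One product is `C[C:6](C)=[NH:7]`, and the methylene carbon C5 with its amino group ends up in the three-carbon chain of `[CH3:8][CH2:2][CH2:5]N`. The reacting atoms H7, N7, C6, C5, C2 and C8 form a ring of six atoms at the transition state.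

The forecaster reasoned that this step was a concerted group transfer of the ene type run with a carbon-carbon sigma bond as the donor. It judged the step thermally allowed but expected it to be costly because a strong carbon-carbon sigma bond and a strong nitrogen-hydrogen bond would have to break at once. The weak ethylene pi bond would be the only easily broken partner. The forecaster argued that sigma-bond group transfers should be intrinsically slow. The two methyl groups on C6 should help somewhat by stabilizing the developing imine carbon. The amino group on C5 should add a small stabilization of the carbon being transferred, and the forecaster judged that neither effect would change the fundamental picture. From this the forecaster guessed one figure for the barrier. The forecaster expected long carbon-carbon partial bonds in such a cyclic transition state, with the forming C5-C2 the longer of the two and the breaking C5-C6 the shorter. The forecaster judged the reaction moderately exothermic, since a pi bond of ethylene and a nitrogen-hydrogen bond would give way to a carbon-nitrogen pi bond and a carbon-hydrogen bond. It reasoned that heavy bond breaking and a modest exothermicity should give a roughly balanced transition state, and it concluded that the transition state would be central.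

Energies now enter: unless something else is named, an energy here is an electronic energy at ωB97M-V/def2-TZVP on geometries from B3LYP-D3(BJ)/def2-SVP in the gas phase, and a barrier is counted from the separated molecules. Between the two sides of the equation, the calculation gives a reaction energy in electronic energy between the separate, relaxed molecules of the two sides at ωB97M-V/def2-TZVP//B3LYP-D3(BJ)/def2-SVP in the gas phase that comes to -9.5 kcal/mol. The path runs in one stage, through a saddle point with a single imaginary frequency of 651i cm-1. The climb to that saddle point comes out as a barrier of 91.7 kcal/mol in electronic energy above the separated molecules at ωB97M-V/def2-TZVP//B3LYP-D3(BJ)/def2-SVP in the gas phase. The blind forecast of 55.0 kcal/mol for the barrier in electronic energy above the separated molecules at ωB97M-V/def2-TZVP//B3LYP-D3(BJ)/def2-SVP in the gas phase was 36.7 kcal/mol too low.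

The geometry of the ring comes next. The new carbon-carbon bond has a C5-C2 distance of 1.53 Å at the product end of the path and a C5-C2 distance of 2.22 Å at the transition state. The forecast of 2.25 Å for C5-C2 was 0.03 Å too long, which counts as a hit. The carbon-carbon bond that breaks has a C5-C6 distance of 1.55 Å at the reactant end of the path and a C5-C6 distance of 2.63 Å at the transition state. The forecast of 2.10 Å for C5-C6 was 0.53 Å too short. For the transferred hydrogen, the nitrogen side has an H7-N7 distance of 1.02 Å at the reactant end of the path and an H7-N7 distance of 1.10 Å at the transition state. On the carbon side the optimised structures have a C8-H7 distance of 1.68 Å and a C8-H7 distance of 1.10 Å at the product end of the path. C8-H7 makes up 52% of the stretching of the four forming and breaking bonds in the imaginary mode, and C5-C6 makes up 10% of the stretching of the four forming and breaking bonds in the imaginary mode.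

Electron distribution and bonding complete the description, and bond orders are Wiberg bond orders in the IAO basis and charges are IAO charges, at B3LYP-D3(BJ)/def2-SVP. Between the molecules, partner A has given up 0.20 e of charge at the transition state, and partner B has taken up 0.20 e of charge at the transition state. The nitrogen carries a charge of -0.56 e on N7 at the reactant end of the path and a charge of -0.39 e on N7 at the transition state. The carbon receiving the hydrogen carries a charge of -0.28 e on C8 at the reactant end of the path and a charge of -0.45 e on C8 at the transition state. Among the bonds that form and break, the bond order of C8-H7 at the transition state, 0.19, is smaller than that of C5-C2, 0.45, and the bond order of C5-C6 at the transition state, 0.25, is smaller than that of H7-N7, 0.70. The two bonds that change order stand with C6-N7 with a bond order of 1.43 at the transition state and C2-C8 with a bond order of 1.51. C5-C6 has covered 74% of the way to its product bond order, and C5-C2 has covered 44% of the way to its product bond order. H7-N7 has covered 24% of the way to its product bond order, and C8-H7 has covered 19% of the way to its product bond order. Along the path H7-N7 and C8-H7 change together, and along the path H7-N7 lags behind C5-C6. The four forming and breaking bonds have made 40% of their change in bond order on average at the transition state, with a synchronicity of 0.69 at the transition state. The blind forecast that the transition state would be central holds: the transition state is central.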